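Two bonds have to form and one has to break in `c1csc([C:1]#[CH:2])c1.C1CO[BH:6]O1>>c1csc(/[CH:1]=[CH:2]/[B:6]2OCCO2)c1`: C2-B6 forms, C1-H6 forms and B6-H6 breaks. C1 carries the sulfur ring, C2 is the terminal carbon of the alkyne, and B6 is the boron between the two ring oxygens. C2-C1, drawn triple on the left, is drawn double on the right. As drawn, from left to right, this step is a hydroboration of an alkyne by a free monomeric borane, boron and hydrogen adding to one side over four centres.

How high is the saddle point of this step, and does that question have one answer or several? A number needs its terms stated: here the level is ωB97M-V/def2-TZVP//B3LYP-D3(BJ)/def2-SVP in the gas phase, energies are told in electronic energy and a barrier is measured from the complex of the two partners, save where something else is named. On those terms the calculation finds a barrier of 42.1 kcal/mol in electronic energy above the complex of the two partners at ωB97M-V/def2-TZVP//B3LYP-D3(BJ)/def2-SVP in the gas phase.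

What happens to that figure once the nuclei are allowed to vibrate? Zero-point energy is the vibrational energy that a molecule keeps even in its lowest state. With that term included, the climb comes out as a barrier of 40.8 kcal/mol in electronic energy with zero-point energy above the complex of the two partners at ωB97M-V/def2-TZVP//B3LYP-D3(BJ)/def2-SVP in the gas phase. Enthalpy is the next kind to ask about, and here the step carries a barrier of 39.9 kcal/mol in enthalpy above the complex of the two partners at ωB97M-V/def2-TZVP//B3LYP-D3(BJ)/def2-SVP in the gas phase. What does free energy say? The saddle point stands at a barrier of 42.0 kcal/mol in free energy (harmonic, 1 atm) above the complex of the two partners at ωB97M-V/def2-TZVP//B3LYP-D3(BJ)/def2-SVP in the gas phase. Does the standard state matter to that figure? With the other one, the step has a barrier of 42.0 kcal/mol in free energy (harmonic, 1 M) above the complex of the two partners at ωB97M-V/def2-TZVP//B3LYP-D3(BJ)/def2-SVP in the gas phase. And what of the low modes? Their treatment gives a barrier of 41.7 kcal/mol in free energy (low modes after Grimme, 1 atm) above the complex of the two partners at ωB97M-V/def2-TZVP//B3LYP-D3(BJ)/def2-SVP in the gas phase. The other standard state then gives a barrier of 41.7 kcal/mol in free energy (low modes after Grimme, 1 M) above the complex of the two partners at ωB97M-V/def2-TZVP//B3LYP-D3(BJ)/def2-SVP in the gas phase.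

One thing remains to be tested: how much of the figure belongs to the method of the energy calculation? The test has to leave the structures alone and change the method only. Keeping the structures of the saddle point and of the minima on both sides as B3LYP-D3(BJ)/def2-SVP gave them, the barrier in electronic energy above the complex of the two partners in the gas phase is 42.1 kcal/mol at B3LYP-D3(BJ)/def2-SVP, 43.6 kcal/mol at B3LYP-D3(BJ)/6-31G(d), 45.0 kcal/mol at M06-2X/6-311+G(d,p) and 42.1 kcal/mol at ωB97M-V/def2-TZVP. What has to be known next is the size of each departure from the level of the geometries. One departure comes out like this: set against B3LYP-D3(BJ)/def2-SVP, B3LYP-D3(BJ)/6-31G(d)//B3LYP-D3(BJ)/def2-SVP raises the barrier, counted from the complex of the two partners, by 1.5 kcal/mol; both barriers are in electronic energy in the gas phase. For the other, set against B3LYP-D3(BJ)/def2-SVP, M06-2X/6-311+G(d,p)//B3LYP-D3(BJ)/def2-SVP raises the barrier, counted from the complex of the two partners, by 2.9 kcal/mol; both barriers are in electronic energy in the gas phase.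

Where does the step lead? The path shows a reaction energy of -46.6 kcal/mol in electronic energy between the minima at the two ends of the path at B3LYP-D3(BJ)/def2-SVP in the gas phase. It also shows a reaction energy of -44.8 kcal/mol in electronic energy between the minima at the two ends of the path at ωB97M-V/def2-TZVP//B3LYP-D3(BJ)/def2-SVP in the gas phase.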